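What could the forecaster see? Only the drawn structures, the list of bonds that change, and the question. No energy, no length, no bond order. I put myself in the same seat for a moment.

The reaction is `C[CH:4]([C:7](=O)O)[C:6](O)=[C:3]=N>>[H]/N=[C:3]([C:7](=O)O)/[C:6](O)=[CH:4]\C`. I read the reactant. C4 carries a methyl group, the acid carbon C7 and the carbon C6. C6 carries a hydroxyl group and is doubly bonded to C3. C3 is doubly bonded to nitrogen. Now the product. C7 sits on C3. C6 and C4 share a double bond. C3 and C6 share a single bond. One molecule on each side.

The bookkeeping is short. C7-C3 forms. C7-C4 breaks. C6-C4 rises to a double bond. C6-C3 drops to a single bond. The reacting atoms C7, C4, C6 and C3 make a ring of four atoms at the transition state.

Now the forecaster's reasoning. The forecaster pictured the acid carbon bridging the three-carbon unit, with both partial bonds expected to be present at once. It reasoned that a carbon group migrating with no lone pair of its own should be costly. The forecaster thought the carbonyl of the acid group could take up some electron density, and that the hydroxyl group on C6 could push density toward C3. It reasoned that the product should be the more stable side, and that this should pull the barrier down somewhat. On geometry, the forecaster expected both partial bonds to be stretched and alike, with the forming one expected to be a touch longer than the breaking one. The forecaster judged that the transition state would be central.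

I commit to that and turn to the calculation.

The RGD1 data set reports no path followed from this saddle point at a DFT level; it assigned the saddle point to this reaction with a trained classifier. The saddle point and the energies are the set's: electronic energies at B3LYP-D3/TZVP in the gas phase, each side as the set optimised it. Ours, at B3LYP-D3(BJ)/def2-SVP on the set's geometries, are the bond orders (Wiberg, IAO basis) and the IAO charges.

Geometry comes before energy. The saddle point shows C7-C3 at 1.67 Å and C7-C4 at 1.72 Å at the transition state. The bond orders come next: the calculation gives a bond order of 0.69 for C7-C3 and a bond order of 0.68 for C7-C4. On the average of the two: the two forming and breaking bonds have made 52% of their change in bond order on average.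

Now the energies. The calculation gives a 66.5 kcal/mol barrier above the reactant. Between the two sides it gives a reaction energy of -7.4 kcal/mol. For the way back it gives a reverse barrier of 73.9 kcal/mol above the product.

Item by item, then. On the forming bond: the blind forecast of 2.10 Å for C7-C3 at the transition state is 0.43 Å longer than the calculated value. On the breaking bond: the forecast of 2.00 Å for C7-C4 is 0.28 Å longer than the calculated value. On the position of the saddle point: the blind forecast that the transition state would be central holds: this is a central transition state. On the height: the blind forecast of 38.0 kcal/mol for the barrier lies 28.5 kcal/mol under the calculated value.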